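In `CC[CH:6](N)[NH:8][CH3:7]>>CC[C-:6](N)[NH+:8]=[CH2:7].[H][H]`, H6-H7 has to form and C6-H6 and C7-H7 have to break: how high is the barrier of this step, and where does it stand among the steps of its class? The bonds that change in this step: a hydrogen-hydrogen bond forms, two carbon-hydrogen bonds break and a carbon-nitrogen single bond becomes a double bond; the members of its class, steps that start from one molecule, drawn from two public data sets and recomputed here, share this pattern. Of a structure only the changing bonds, and which of them have an atom in common, decide on membership; 7 non-hydrogen atoms is the largest member's size. The reactant `CC[CH:6](N)[NH:8][CH3:7]` is an open-chain diamine. Its carbon C6 carries an ethyl group, a primary amino group, the hydrogen H6 and the nitrogen N8. N8 is a secondary amine nitrogen: besides C6 it bears one hydrogen and the methyl carbon C7. C7 carries H7 and two further hydrogens. The two hydrogens that leave stand on the two carbons attached to N8, and the chain H6, C6, N8, C7, H7 links them through four bonds. H6 and H7 end up as the dihydrogen molecule `[H][H]`. The other product is `[CH2:7]=[NH+:8][C-:6](N)CC`. In it C6 bears a formal negative charge in place of H6, N8 bears a formal positive charge, and C7 is a methylene end, joined to N8 by the one double bond of the drawing. C6-N8 is drawn as a single bond on both sides of the arrow. The two formal charges cancel, and this product is neutral overall. Electronic energies in the gas phase, barriers from the minimum at the reactant end of the path; both levels on geometries from B3LYP-D3(BJ)/def2-SVP. This step's barrier reads 63.0 kcal/mol at B3LYP/def2-SVP and 60.8 kcal/mol at B3LYP-D3(BJ)/def2-SVP, a move by -2.2 kcal/mol. Its class, 49 steps computed alike, has a median of -1.6 kcal/mol for that change, with eight of ten from -2.1 kcal/mol to -1.2 kcal/mol: this step lies under the lower end of that span. For a next step of this class computed alike: add the class's median to the barrier at B3LYP/def2-SVP and allow for 0.5 kcal/mol: in eight of ten or more of these steps the sum lay that near the barrier at B3LYP-D3(BJ)/def2-SVP. Left as it stands, this step's 63.0 kcal/mol at B3LYP/def2-SVP lies 2.2 kcal/mol from its barrier at B3LYP-D3(BJ)/def2-SVP; once the median is added the distance is 0.6 kcal/mol (the sum: 61.4 kcal/mol): outside the allowance. This step belongs to the 49 steps counted.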